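`Br[C:3]#[N+:4][O-:5].c1coc([CH:2]=[S:8])n1>>Br[C:3]1=[N:4][O:5][C@@H:2](c2ncco2)[S:8]1`

`[CH:3]#[N+:4][O-:5].c1coc([CH:2]=[S:8])n1>>c1coc([C@@H:2]2[O:5][N:4]=[CH:3][S:8]2)n1`

Taken from left to right as drawn, the one reaction is a 1,3-dipolar cycloaddition of a nitrile oxide to a thiocarbonyl group and so is the other.

The single change between the two reactions is on C3: the bromo member carries a bromine atom there, the hydrogen member a hydrogen atom. The left-hand side of each holds two molecules: a nitrile oxide, in which C3 is triply bonded to N4 and N4 carries O5, and a thioaldehyde, in which C2 is doubly bonded to S8 and carries an oxazole ring. N4 bears a positive formal charge and O5 a negative one. The right-hand side of each holds one molecule, a five-membered ring of C3, N4, O5, C2 and S8 with no formal charges. This ring has two bonds that the left-hand side lacks: C3-S8 and O5-C2, the new links between the two molecules. The C3-N4 triple bond is gone, and a C3-N4 double bond stands in its place. S8-C2 drops to a single bond. The changed group sits on C3 on both sides, directly on an atom whose bonds change. On the left-hand side, the neighbours of C3 are that group and N4; on the right-hand side, they are that group, N4 and S8. In the ring, S8 separates C3 from C2, and N4 separates C3 from O5.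

The structures of reactants and products were optimised once, in the gas phase, and both media use them; lower means more negative or less positive, and a lower member is named only where the two differ by more than 1.0 kcal/mol; one definition serves both members: right-hand side less left-hand side, taken between the separate, relaxed molecules of the two sides; the reaction energies compared are electronic ones, from the single level B3LYP-D3(BJ)/def2-SVP. The bromo member's reaction energy in the gas phase amounts to -40.5 kcal/mol, the hydrogen member's to -35.4 kcal/mol; the bromo member's reaction energy is the lower of the two, by 5.1 kcal/mol. In a conductor-like polarizable continuum model of toluene the bromo member shows a reaction energy of -39.5 kcal/mol, the hydrogen member one of -34.6 kcal/mol; the difference comes to 4.9 kcal/mol, and the lower value belongs to the bromo member. The hydrogen member's reaction energy less the bromo member's equals the energy of an exchange on paper, in which the hydrogen member's reaction runs forwards and the bromo member's backwards. The step from the gas phase to the conductor-like model of toluene changes the reaction energy of the bromo member by +1.0 kcal/mol and that of the hydrogen member by +0.8 kcal/mol; the difference between the two changes by 0.2 kcal/mol, from +5.1 kcal/mol to +4.9 kcal/mol. For this class the count runs over 83 pairs, which draw on 59 reactions: by size, reaction energies shift by 1.0 kcal/mol in the median and differences change by 0.1 kcal/mol; eight in ten differences change by no more than 0.5 kcal/mol; a lower member can be named in the gas phase in 55 pairs: in the conductor-like model of toluene the same member is lower in 53, the other in none, and the call is too close in 2; this pair was itself counted. For a pair of the class that was not counted, the difference in the conductor-like model of toluene can be put equal to the one in the gas phase, a rule that is off by 0.5 kcal/mol or less eight times out of ten; in 53 of the 55 ranked pairs the lower member stays the same; single reaction energies are shifted at least twice as much, 1.0 kcal/mol against 0.1 kcal/mol in the median; the counts compare one setting with the other and give no verdict on the continuum model. In this pair the difference changes by 0.2 kcal/mol, within the rule's 0.5 kcal/mol; the ranking is the same both times: the bromo member lies lower in the gas phase and in the conductor-like model of toluene.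

How often such an estimate holds was counted on some computed cases of the class; for further cases it may hold less often.

With the geometries unchanged, a better level, ωB97M-V/def2-TZVP, gives gas-phase reaction energies of -50.7 kcal/mol for the bromo member and -44.5 kcal/mol for the hydrogen member.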